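How high a barrier stands between this aryl radical and its ring-closed product?

The step as drawn is `C1N(CCC1)C1CCN(c2cc(cc([c:6]2)N(C(c2cc(ccc2)C#N)=O)C[CH:7]=[CH2:8])C(F)(F)F)CC1>>C1N(C2CCN(c3[c:6]4c(cc(C(F)(F)F)c3)N(C[CH:7][CH2:8]4)C(=O)c3cc(ccc3)C#N)CC2)CCC1`. This is a six-membered ring closure by an aryl radical on an allyl group.

Start with the left side. C6 is the ring carbon that carries the unpaired electron. One neighbour of C6 bears the amide nitrogen, and the other bears the nitrogen of a piperidine ring, which in turn carries a pyrrolidine ring. A trifluoromethyl group sits elsewhere on the same aromatic ring. The amide nitrogen also holds a cyanobenzoyl group and the allyl group, whose double bond is C8-C7, with C8 as its terminal methylene.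

Now the right side. C8-C6 is a new bond, C8-C7 becomes a single bond, and C7 carries the unpaired electron. One bond forms, and no bond breaks.

At the transition state, how far apart are C8 and C6, and how much has the allyl double bond stretched? The calculated geometry has C8-C6 of length 2.31 Å at the saddle and a C8-C7 distance of 1.35 Å at the saddle point. For comparison, the open form has a C8-C7 length of 1.32 Å in the path's first minimum. The closed ring has C8-C6 measuring 1.51 Å at the path's end and a C8-C7 distance of 1.49 Å at the product end of the path.

Next comes the cost of the step. For this question, energies are gas-phase free energy (298 K, 1 atm, low modes treated after Grimme), measured from the reactant-side minimum. Both energies and geometries were taken from OrbMol v2, which is a neural network potential. The ring closure has a barrier of 7.2 kcal/mol. The barrier rests on a single initial conformer.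

And where does the step end? The calculation puts it at a reaction energy of -33.3 kcal/mol from start to end of the path. The potential mimics ωB97M-V in def2-TZVPD.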